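`COC(=O)[CH:1]=[N+:4]=[N-:7].N#CC[N:6]=[CH2:8]`

In the diazo compound, C1 bears one hydrogen and the methyl ester group, and it is bonded to N4, the central nitrogen of the diazo unit, which carries the formal positive charge; the terminal N7 carries the formal negative charge. In the imine, C8 is a methylene end doubly bonded to N6, and N6 bears a second methylene group that leads on to the cyano group. The reaction as drawn is `COC(=O)[CH:1]=[N+:4]=[N-:7].N#CC[N:6]=[CH2:8]>>COC(=O)[C@@H:1]1[N:4]=[N:7][N:6](CC#N)[CH2:8]1`. As drawn, from left to right, this step is a 1,3-dipolar cycloaddition of a diazo compound to an imine.

Two bonds form: C1-C8 joins the ester-bearing carbon to the methylene end, and N7-N6 joins the terminal nitrogen of the diazo unit to the imine nitrogen. As drawn, C1-N4 drops to a single bond and C8-N6 drops to a single bond. The drawn product holds a five-membered ring that runs C1, N4, N7, N6, C8. The diazo compound supplies three of its atoms, C1, N4 and N7, and the imine supplies the other two, N6 and C8. The ester group and the cyano group reappear unchanged in the product, the ester on C1 and the cyano-bearing methylene on N6.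

From here on, unless something else is named, an energy here is an electronic energy at B3LYP-D3(BJ)/def2-SVP in the gas phase, and a barrier is counted from the complex of the two partners. Likewise, by bond order is meant the Wiberg bond order in the IAO basis, by charge the IAO charge.

Where on the path does the transition state lie? The transition state lies at 43% of the stretch of the path in which the bonds change. The atoms to look at there are C1 and C8, and N7 and N6: 43% into the stretch of the path in which the bonds change, the electronic energy at B3LYP-D3(BJ)/def2-SVP in the gas phase stands at 21.4 kcal/mol above the complex of the two partners; C1-C8 is 2.03 Å long (bond order 0.48), N7-N6 is 2.16 Å long (0.33). At the transition state the reacting atoms form a ring of five atoms, and the ester group on C1 is s-trans: the carbonyl oxygen lies on the side of its bond to C1 away from the double bond C1-N4.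

How high is the barrier? The calculation gives a 21.4 kcal/mol barrier in electronic energy above the complex of the two partners at B3LYP-D3(BJ)/def2-SVP in the gas phase. Beside it stands a 23.3 kcal/mol barrier in electronic energy above the complex of the two partners at ωB97M-V/def2-TZVP//B3LYP-D3(BJ)/def2-SVP in the gas phase.

How far have the bond changes come at the transition state? Judged by how far the bond changes have come at the transition state, 39% on average (under 40% early, over 60% late), the transition state is early; the per cent of the stretch says where it lies on the way, which is another measure. Along the path the bonds change in one stage.

Then C1-C8 and N7-N6 again stand in view: 73% into the stretch of the path in which the bonds change, the electronic energy at B3LYP-D3(BJ)/def2-SVP in the gas phase stands at 6.3 kcal/mol above the complex of the two partners; C1-C8 is 1.62 Å long (bond order 0.91), N7-N6 is 1.84 Å long (0.71). The point at 73% of that stretch is not the path's end: its energy stands 19.0 kcal/mol above the minimum at the product end of the path. The step as a whole comes to a -12.7 kcal/mol reaction energy in electronic energy between the minima at the two ends of the path at B3LYP-D3(BJ)/def2-SVP in the gas phase.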